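`N#CC1CC[C:8](=[O+:3][O-:4])CC1`

Notes to self, on one single step. The reacting atoms are C8, O3 and O4. C8 is a ring carbon with a methylene group on each side, and it is drawn double-bonded to O3. O3 carries the formal plus charge and is singly bonded to O4, which carries the formal minus charge and has no other neighbour. The carbocycle has six members. Its cyano group stands on the ring carbon opposite C8, with two methylene groups between them on either side, so it sits on no reacting atom and next to none.

The reaction as drawn: `N#CC1CC[C:8](=[O+:3][O-:4])CC1>>N#CC1CC[C:8]2(CC1)[O:3][O:4]2`.

As drawn, from left to right, this step is a closure of a carbonyl oxide to a dioxirane.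

C8-O4 forms, which closes a ring of C8, O3 and O4. C8-O3 drops to a single bond. Both formal charges are gone on the product side.

How high is the saddle point between these two ends? How far does that height move from one kind of energy to the next? And where does the path finish relative to its start?

The setting, unless another is named: electronic energy, ωB97M-V/def2-TZVP//B3LYP-D3(BJ)/def2-SVP, the gas phase, with a barrier measured from the reactant at its lowest located minimum.

For the bare electronic energy, the calculation gives a 19.3 kcal/mol barrier in electronic energy above the reactant at its lowest located minimum at ωB97M-V/def2-TZVP//B3LYP-D3(BJ)/def2-SVP in the gas phase.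

Zero-point energy is the vibrational energy a molecule keeps even in its lowest vibrational state. With that term included, the step has an 18.4 kcal/mol barrier in electronic energy with zero-point energy above the reactant at its lowest located minimum at ωB97M-V/def2-TZVP//B3LYP-D3(BJ)/def2-SVP in the gas phase.

Enthalpy is the next kind, and here the saddle point comes with an 18.2 kcal/mol barrier in enthalpy above the reactant at its lowest located minimum at ωB97M-V/def2-TZVP//B3LYP-D3(BJ)/def2-SVP in the gas phase. Counted as a shift, going from electronic energy to enthalpy at B3LYP-D3(BJ)/def2-SVP in the gas phase lowers the barrier, counted from the reactant at its lowest located minimum, by 1.1 kcal/mol.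

Free energy comes next, in its plain harmonic form, and the step has an 18.9 kcal/mol barrier in free energy (harmonic, 1 atm) above the reactant at its lowest located minimum at ωB97M-V/def2-TZVP//B3LYP-D3(BJ)/def2-SVP in the gas phase. Treating the low modes differently, the calculation arrives at an 18.8 kcal/mol barrier in free energy (low modes after Grimme, 1 atm) above the reactant at its lowest located minimum at ωB97M-V/def2-TZVP//B3LYP-D3(BJ)/def2-SVP in the gas phase.

Then the standard state. The harmonic treatment yields an 18.9 kcal/mol barrier in free energy (harmonic, 1 M) above the reactant at its lowest located minimum at ωB97M-V/def2-TZVP//B3LYP-D3(BJ)/def2-SVP in the gas phase, and the treatment of the low modes yields an 18.8 kcal/mol barrier in free energy (low modes after Grimme, 1 M) above the reactant at its lowest located minimum at ωB97M-V/def2-TZVP//B3LYP-D3(BJ)/def2-SVP in the gas phase.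

Now the end of the path. The step shows a reaction energy that comes to -26.7 kcal/mol in electronic energy between the minima at the two ends of the path at ωB97M-V/def2-TZVP//B3LYP-D3(BJ)/def2-SVP in the gas phase. The calculation also reaches a reaction energy that comes to -21.7 kcal/mol in electronic energy between the minima at the two ends of the path at B3LYP-D3(BJ)/def2-SVP in the gas phase.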